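The bonds to make and break in `C[S@:8](=[O:6])[S:4][CH2:9]C#N>>C[S:8][OH:6].N#C[CH:9]=[S:4]` are these: H9-O6 forms, while H9-C9 and S4-S8 break. The step drawn here, read from left to right, is a syn elimination of a thiosulfinate over five centres, giving a thiocarbonyl compound and a sulfenic acid. The reactant `C[S@:8](=[O:6])[S:4][CH2:9]C#N` has S8 as its stereocentre, bearing a methyl group, the doubly bonded O6 and S4. S4 links S8 to C9, a methylene carbon that also bears the cyano group, and H9 is one of the two hydrogens on C9. H9 passes from C9 to O6. On the product side, `C[S:8][OH:6]` is the sulfenic acid, in which S8 bears the methyl group and O6, and O6 carries the former H9. S8-O6 drops to a single bond. The other product, `N#C[CH:9]=[S:4]`, is the thiocarbonyl compound, in which C9 bears the cyano group and one hydrogen. C9-S4 rises to a double bond, and S4 has C9 as its sole partner. Only the level of the energy changes: the geometries are those of B3LYP-D3(BJ)/def2-SVP; all energies are electronic energies in the gas phase; each reaction energy is taken between the separate, relaxed molecules of the two sides. The reaction energy of this step is 25.1 kcal/mol at M06-2X/def2-TZVP, 26.6 kcal/mol at ωB97M-V/def2-TZVP; the shift is +1.5 kcal/mol. Among the 83 steps counted for this class, the shift has its median at +1.5 kcal/mol; +0.9 kcal/mol to +2.0 kcal/mol holds eight of ten; this step, one of those counted, lies inside that span. Given a further step of the class, add 1.5 kcal/mol to the value at M06-2X/def2-TZVP, and the result estimates its reaction energy at ωB97M-V/def2-TZVP; the margin is 0.6 kcal/mol (how far the span above reaches from its median); the margin tells how well the one level can stand in for the other in this class, not how accurate either is. Worked on this step, 25.1 kcal/mol plus 1.5 kcal/mol makes 26.6 kcal/mol: the value at ωB97M-V/def2-TZVP, to the tenth.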